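`CC(N)(C[CH2:4][CH2:9][NH2:5])[C:1](O)=[O:7]`

Notes on the bonds C4-C1, O7-H5, C9-C4 and N5-H5, the ones to make or break in `CC(N)(C[CH2:4][CH2:9][NH2:5])[C:1](O)=[O:7]>>CC1(N)C[CH2:4][C:1]1(O)[OH:7].[NH:5]=[CH2:9]`. This step is classed by the bonds that change in it: a carbon-carbon bond forms, a hydrogen-oxygen bond forms, a carbon-carbon bond breaks, a hydrogen-nitrogen bond breaks, a carbon-nitrogen single bond becomes a double bond and a carbon-oxygen double bond becomes a single bond; the other members are steps that start from one molecule, taken from a public data set and computed anew, that share this pattern. Of a structure only the changing bonds, and which of them have an atom in common, decide on membership; 10 non-hydrogen atoms is the largest member's size.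

The reactant is a single molecule, an amino acid whose alpha carbon is quaternary. That carbon bears a methyl group, an amino group, the carboxylic acid group and a straight three-carbon chain ending in a primary amine. Walking out along the chain from the alpha carbon: an unlabelled methylene, then the methylene C4, then the methylene C9, then the terminal nitrogen N5, which carries H5 and one further hydrogen. The acid carbon C1 is the other reacting end: it holds the carbonyl oxygen O7 and a hydroxyl group, and it is bonded to the alpha carbon.

At the amine end, C9-C4 breaks, N5-H5 breaks and C9-N5 rises to a double bond. At the acid end, C4-C1 forms, C1-O7 drops to a single bond and O7-H5 forms, with H5 coming from N5. At the saddle point the reacting atoms form a ring of six atoms.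

Two molecules come out. One is a cyclobutane, a four-membered carbon ring made of the alpha carbon, the unlabelled methylene, C4 and C1, in which C1 now bears two hydroxyl groups. The other is methanimine, with N5 bearing one hydrogen and C9 two.

Both barriers are electronic energies in the gas phase, counted from the minimum at the reactant end of the path, on geometries from B3LYP-D3(BJ)/def2-SVP. This step's barrier reads 80.1 kcal/mol at B3LYP-D3(BJ)/def2-SVP and 84.9 kcal/mol at ωB97M-V/def2-TZVP, a move by +4.8 kcal/mol. Eight of ten of the 60 steps of its class computed alike show a move between +2.3 kcal/mol and +8.0 kcal/mol, with a median of +4.8 kcal/mol: this step lies inside that span. Take the barrier at B3LYP-D3(BJ)/def2-SVP of a next step computed alike and add the median of its class; the barrier at ωB97M-V/def2-TZVP should lie within 3.2 kcal/mol of that: the sum lay that near in eight of ten or more of the steps counted. With nothing added this step's barriers at B3LYP-D3(BJ)/def2-SVP and at ωB97M-V/def2-TZVP lie 4.8 kcal/mol apart; once the median is added the distance is 0.0 kcal/mol (the sum: 84.9 kcal/mol): within the allowance. The 60 steps counted include this step.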